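What sits at the reacting atoms of `C[C:3]#[N+:10][N-:8][C:9](c1cc(F)cc(F)c1)=[C:1](C)[CH3:6]>>C/[CH:3]=[N:10]/[N:8]=[C:9](/c1cc(F)cc(F)c1)[C:1](C)=[CH2:6]`? C3 carries a methyl group and is bound to N10. C6 is one of the two methyl carbons on C1. The neighbouring C9 bears a phenyl ring with two fluorine atoms, each meta to C9.

The step drawn here, read from left to right, is a [1,6] shift of hydrogen from a methyl group, cis to the dipole on the far carbon of the vinyl group, to the nitrile carbon of an N-vinyl nitrile imine, giving an azine.

This shift is one of two rival steps of this nitrile imine, and this calculation does not show it to beat the other, ring closure to a 4H-pyrazole.

How is the nitrile imine drawn? It carries a formal positive charge on N10 and a formal negative charge on N8. C3 is triply bound to N10, and N8 is singly bound to C9.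

Where does the hydrogen end up? H6 passes from C6 to C3: H6-C6 breaks and H6-C3 forms. C6 holds three hydrogens in the nitrile imine, H6 among them, and it is a methylene end in the azine.

What happens along the chain between C6 and C3? C6-C1 rises to a double bond. C1-C9 drops to a single bond. C9-N8 rises to a double bond. N10-C3 drops to a double bond.

What does the azine carry at these atoms? Its drawing has no formal charges. C3 bears the former H6 and the methyl group. C9 bears the fluorinated phenyl ring and C1, and C1 bears a methyl group and the methylene end.

The barriers told here are electronic energies, all at B3LYP-D3(BJ)/def2-SVP; no structure was relaxed in a solvent model: each such model acts on the gas-phase geometries as they are; as its zero a barrier has the reactant at its lowest located minimum.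

This step has a barrier of 22.3 kcal/mol in the gas phase and one of 21.8 kcal/mol in a conductor-like polarizable continuum model of toluene, a shift of -0.5 kcal/mol with the change of medium.

Among the steps counted for the class, 99 in all, eight of ten shifts lie from -0.5 kcal/mol to -0.1 kcal/mol, around a median of -0.3 kcal/mol; this step is one of the counted; it lies at the lower edge of that span.

When a further step of the class is taken up, its barrier in the gas phase less 0.3 kcal/mol stands for the one in the conductor-like model of toluene; the margin that goes with the estimate is 0.2 kcal/mol, the span's greatest distance from the median; the margin tells how well the one medium's barrier can stand in for the other's, nothing on the continuum model's accuracy; the margin of this class is larger than half of its median shift (0.2 kcal/mol against 0.3 kcal/mol): in eight of ten counted steps the barrier shifts the same way, by -0.5 kcal/mol at one end and -0.1 kcal/mol at the other, so the class gives the direction and not the size.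

Taking this step as the case, 22.3 kcal/mol less 0.3 kcal/mol is 22.0 kcal/mol; in the conductor-like model of toluene the calculation finds 21.8 kcal/mol; the gap, 0.2 kcal/mol, lies inside the margin; the barrier in the gas phase, left as it is, lies 0.5 kcal/mol from the value computed in the conductor-like model of toluene.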